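`c1ccc([C:4]2=[C:9](C3CCC3)[C:6](=[O:5])[C:7](=[O:3])[O:1]2)cc1>>[O+:3]#[C-:7].c1ccc([C:4](=[O:1])[C:9](C2CCC2)=[C:6]=[O:5])cc1`

`c1ccc([C:4]2=[C:9](C3OCCO3)[C:6](=[O:5])[C:7](=[O:3])[O:1]2)cc1>>[O+:3]#[C-:7].c1ccc([C:4](=[O:1])[C:9](C2OCCO2)=[C:6]=[O:5])cc1`

Read from left to right, both reactions drawn here are of one class: each is a loss of carbon monoxide from a furan-2,3-dione to an alpha-oxoketene.

The cyclobutyl member and the 1,3-dioxolan-2-yl member start from the same five-membered ring, which holds one oxygen atom and four carbon atoms. Read around the ring, the atoms run O1, C4, C9, C6, C7 and back to O1. C4 carries a phenyl group and is double-bonded to C9. C6 is a ketone carbon bearing O5. C7 is a carbonyl carbon bearing O3, and it is also bonded to the ring oxygen O1. In both members two bonds break, O1-C7 and C7-C6, and the drawing shows no new bond between atoms that were unconnected. These two breaks open the ring and release C7 with its oxygen O3. C7-O3 rises to a triple bond. O1-C4 rises to a double bond. C9-C4 drops to a single bond. C6-C9 rises to a double bond.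

The one group that is changed stands on C9. This atom belongs to neither broken bond, and it is bonded directly to C6, an atom of the broken bond C7-C6. In the cyclobutyl member the group is a four-membered all-carbon ring. In the 1,3-dioxolan-2-yl member it is a five-membered ring with two oxygen atoms, attached through the carbon that lies between them.

Each reaction gives carbon monoxide and an open-chain alpha-oxoketene. In that ketene, C9 carries the changed group, C6 and O5 make up the ketene end, and C4 and O1 form a ketone carbonyl bearing the phenyl group.

Every barrier below is an electronic energy in the gas phase; a gap is called only where it is larger than 1.0 kcal/mol; both members' barriers are counted from the reactant at its lowest located minimum; the geometries come from B3LYP-D3(BJ)/def2-SVP for both levels. At B3LYP-D3(BJ)/def2-SVP the calculation gives 34.2 kcal/mol for the cyclobutyl member and 32.4 kcal/mol for the 1,3-dioxolan-2-yl member; the 1,3-dioxolan-2-yl member's is the lower by 1.8 kcal/mol. For the cyclobutyl member the barrier at B3LYP-D3(BJ)/def2-TZVP is 30.1 kcal/mol, for the 1,3-dioxolan-2-yl member it is 28.6 kcal/mol: the two lie 1.5 kcal/mol apart, and the 1,3-dioxolan-2-yl member has the lower barrier. The barriers move by -4.1 kcal/mol for the cyclobutyl member and by -3.8 kcal/mol for the 1,3-dioxolan-2-yl member between B3LYP-D3(BJ)/def2-SVP and B3LYP-D3(BJ)/def2-TZVP: the gap (the 1,3-dioxolan-2-yl member's barrier less the cyclobutyl member's) goes from -1.8 kcal/mol to -1.5 kcal/mol and so moves by 0.3 kcal/mol. Over 345 counted pairs, made of 238 reactions of this class, 3.4 kcal/mol is the median size of a barrier's move and 0.2 kcal/mol that of a gap's; eight of ten gaps move by 0.7 kcal/mol or less; 196 of the pairs have a gap that is called at B3LYP-D3(BJ)/def2-SVP: at B3LYP-D3(BJ)/def2-TZVP the order is kept in 179 of these, turned round in none and too close to call in 17; this pair is one of those counted. Should a further pair of this class come up, the estimate of the gap at B3LYP-D3(BJ)/def2-TZVP is the gap at B3LYP-D3(BJ)/def2-SVP, to within 0.7 kcal/mol in eight cases of ten; a barrier by itself moves by 3.4 kcal/mol in the median, at least twice as far as a gap (0.2 kcal/mol); what is counted is what the change of level does to a pair's gap, not the error of either level. Worked on this pair: a move of 0.3 kcal/mol, within the allowance of 0.7 kcal/mol; and the order stands: the lower barrier is the 1,3-dioxolan-2-yl member's at B3LYP-D3(BJ)/def2-SVP and at B3LYP-D3(BJ)/def2-TZVP.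

How often such an estimate holds was counted on some computed cases of the class; for further cases it may hold less often.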